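`CO[c:2]1[cH:7][cH:1]o[cH:5]1.Fc1c(F)c(F)c(C[CH:4]=[O:6])c(F)c1F`

Notes to self: one saddle point, several barriers. Start with the furan ring. The methoxy group stands on C2, and C5 and C7 are its ring neighbours. The ring oxygen joins C1 and C5, the two carbons that are about to take on new partners. In the other molecule, the aldehyde carbon C4 is double-bonded to O6 and also carries a methylene group bearing a pentafluorophenyl ring.

As drawn: `CO[c:2]1[cH:7][cH:1]o[cH:5]1.Fc1c(F)c(F)c(C[CH:4]=[O:6])c(F)c1F>>CO[C:2]1=[CH:7][C@H:1]2O[C@@H:5]1[O:6][C@H:4]2Cc1c(F)c(F)c(F)c(F)c1F`

As drawn, from left to right, this step is a hetero-Diels-Alder reaction of a diene with a heterodienophile.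

Two bonds form, C1-C4 and C5-O6, and the ring oxygen ends up as a bridge between C1 and C5. C7-C2 rises to a double bond, while C1-C7, C2-C5 and C4-O6 each drop to a single bond. The transition state is endo, and its reacting atoms form a ring of six atoms.

So how high is the barrier of this step? And when somebody quotes that barrier, which kind of energy, which zero, which method and which medium stand behind the number?

For these notes, unless the sentence names something else, read every energy as electronic energy at ωB97M-V/def2-TZVP on geometries from B3LYP-D3(BJ)/def2-SVP in the gas phase and every barrier as measured from the separated molecules. The bare starting value is a barrier that comes to 22.6 kcal/mol above the separated molecules, in electronic energy at ωB97M-V/def2-TZVP//B3LYP-D3(BJ)/def2-SVP in the gas phase.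

Now the kinds of energy, one rung at a time. The next rung carries a barrier that comes to 24.7 kcal/mol above the separated molecules, in electronic energy with zero-point energy at ωB97M-V/def2-TZVP//B3LYP-D3(BJ)/def2-SVP in the gas phase. Then comes a barrier that comes to 23.8 kcal/mol above the separated molecules, in enthalpy at ωB97M-V/def2-TZVP//B3LYP-D3(BJ)/def2-SVP in the gas phase. The step to free energy brings a barrier that comes to 39.3 kcal/mol above the separated molecules, in free energy (harmonic, 1 atm) at ωB97M-V/def2-TZVP//B3LYP-D3(BJ)/def2-SVP in the gas phase. Swapping the treatment of the low modes gives a barrier that comes to 40.0 kcal/mol above the separated molecules, in free energy (low modes after Grimme, 1 atm) at ωB97M-V/def2-TZVP//B3LYP-D3(BJ)/def2-SVP in the gas phase.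

The standard state is the reference condition at which each species is taken when its free energy is quoted, and for a dissolved species that condition is a fixed concentration.

On that footing, the low-mode treatment gives a barrier that comes to 38.1 kcal/mol above the separated molecules, in free energy (low modes after Grimme, 1 M) at ωB97M-V/def2-TZVP//B3LYP-D3(BJ)/def2-SVP in the gas phase. The harmonic counterpart is a barrier that comes to 37.4 kcal/mol above the separated molecules, in free energy (harmonic, 1 M) at ωB97M-V/def2-TZVP//B3LYP-D3(BJ)/def2-SVP in the gas phase.

Next the method, with the geometries left alone. Keeping the structures of the saddle point and of the minima on both sides as B3LYP-D3(BJ)/def2-SVP gave them, the barrier in electronic energy above the separated molecules in the gas phase is 18.6 kcal/mol at B3LYP-D3(BJ)/def2-SVP, 29.6 kcal/mol at B3LYP/6-31G(d), 20.3 kcal/mol at ωB97X-D/def2-SVP and 22.6 kcal/mol at ωB97M-V/def2-TZVP. Measured against the geometry's own method, in electronic energy in the gas phase, the change from B3LYP-D3(BJ)/def2-SVP to B3LYP/6-31G(d)//B3LYP-D3(BJ)/def2-SVP raises the barrier, counted from the separated molecules, by 11.0 kcal/mol. The other comparison reads like this: in electronic energy in the gas phase, the change from B3LYP-D3(BJ)/def2-SVP to ωB97X-D/def2-SVP//B3LYP-D3(BJ)/def2-SVP raises the barrier, counted from the separated molecules, by 1.7 kcal/mol.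

Continuum solvent comes last, two treatments for each of two solvents. At B3LYP-D3(BJ)/def2-SVP, in electronic energy, a conductor-like polarizable continuum model of acetonitrile in place of the gas phase raises the barrier, counted from the separated molecules, by 1.9 kcal/mol. The second treatment of that solvent is close behind it in these notes: at B3LYP-D3(BJ)/def2-SVP, in electronic energy, the SMD (solvation model based on density) continuum model of acetonitrile in place of the gas phase raises the barrier, counted from the separated molecules, by 1.5 kcal/mol. Now the other solvent. At B3LYP-D3(BJ)/def2-SVP, in electronic energy, a conductor-like polarizable continuum model of toluene in place of the gas phase moves the barrier, counted from the separated molecules, by 1.0 kcal/mol: the two values count as about the same. Its second treatment remains: at B3LYP-D3(BJ)/def2-SVP, in electronic energy, the SMD (solvation model based on density) continuum model of toluene in place of the gas phase raises the barrier, counted from the separated molecules, by 1.1 kcal/mol.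

Last, where the step leads, from the two starting molecules to the bicyclic product.

The path closes with a reaction energy that comes to 14.5 kcal/mol between the minima at the two ends of the path, in electronic energy at B3LYP-D3(BJ)/def2-SVP in the gas phase.

The step ends with a reaction energy that comes to 8.5 kcal/mol between the minima at the two ends of the path, in electronic energy at ωB97M-V/def2-TZVP//B3LYP-D3(BJ)/def2-SVP in the gas phase.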